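`[H]/[N:6]=[CH:1]/[O:3][CH:4]=[O:8]`

Let us start with the bonds, class. Three of them carry the reaction: N6-H4 forms, C4-H4 breaks, and O3-C4 breaks. Here is the whole change with its labels: `[H]/[N:6]=[CH:1]/[O:3][CH:4]=[O:8]>>[O+:8]#[C-:4].[NH2:6][CH:1]=[O:3]`.

Read the reactant `[H]/[N:6]=[CH:1]/[O:3][CH:4]=[O:8]` with me. N6 is doubly bonded to C1, C1 is singly bonded to O3, and O3 holds the formyl carbon C4. That carbon bears H4 and is doubly bonded to O8. What leaves? C4 and O8 go off as carbon monoxide, `[C-:4]#[O+:8]`. What stays? Formamide, `[NH2:6][CH:1]=[O:3]`, in which the former H4 now sits on N6. In the drawn structures N6-C1 drops to a single bond, C1-O3 rises to a double bond, and C4-O8 rises to a triple bond.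

Count the atoms that take part in the transfer: N6, C1, O3, C4 and H4. That is a ring of five atoms at the transition state.

So you have three questions to carry along the path. Where does the transition state lie within the stretch in which the bonds change? How high is it? And how do the two bonds to H4 compare at the top?

Two conventions, then we walk. On the measure of bonding, the bond orders are of Wiberg's kind, in the IAO basis. On the energies, the level is B3LYP-D3(BJ)/def2-SVP in the gas phase and the energies are given in electronic energy, unless something else is named; a barrier is counted from the minimum at the reactant end of the path.

Take a point on the reactant side of the top, and look at the distance from H4 to N6 and at the link between O3 and C4: at 23% of the stretch of the path in which the bonds change the energy at B3LYP-D3(BJ)/def2-SVP is 21.4 kcal/mol, with N6-H4 at 1.72 Å (bond order 0.10), C4-H4 at 1.12 Å (0.80), O3-C4 at 1.70 Å (0.68).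

Where is the top, then? At this level of theory the transition state comes at 39% of the stretch of the path in which the bonds change, and the transition state is central. How high is it? The calculation gives a barrier of 29.7 kcal/mol in electronic energy above the minimum at the reactant end of the path at B3LYP-D3(BJ)/def2-SVP in the gas phase, and beside it a barrier of 30.7 kcal/mol in electronic energy above the minimum at the reactant end of the path at ωB97M-V/def2-TZVP//B3LYP-D3(BJ)/def2-SVP in the gas phase.

Now the hydrogen. It has one bond to give up and one to make. How do these two stand at the top? By the computed bond orders, N6-H4 and C4-H4 are about equally far along at the transition state. Is there a resting place anywhere between the two ends? At this level the path runs in one stage.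

Move on to the product side of the top. Ask yourself where H4 now belongs, and what still ties C4 to O3. The calculation places you here: at 51% of the stretch of the path in which the bonds change the energy at B3LYP-D3(BJ)/def2-SVP is 19.7 kcal/mol, with N6-H4 at 1.07 Å (bond order 0.69), C4-H4 at 1.65 Å (0.20), O3-C4 at 1.86 Å (0.36).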